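A cycloaddition, the forecaster thought on seeing the structures, with a four-carbon chain closing onto one double bond of a ring. I follow that thought a little way before I touch any number.

The forecaster reasoned that the carbonyl groups next to both ends of the reacting double bond should make it a strong acceptor. It thought that the fluorine on the other double bond would pull the acceptor orbitals down further. The open-chain partner was thought to be neither pushed nor pulled, so the forecaster expected a good orbital match of the normal kind. On the barrier, the forecaster argued that such a pairing should climb only a moderate way, and it expected the exo approach to add something on top. On the geometry, the forecaster mistakenly assumed that both partners would be symmetric across their reacting ends (in fact the fluorine makes the ring's two reacting carbons inequivalent), so it thought that both new bonds should have one and the same length at the saddle point. The forecaster reasoned that the step should release energy, so the bonds would still be long there. It thought that the lost conjugation in the ring could push the saddle point toward the middle, yet the forecaster judged it early.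

Now my own walk through the structures. Names come before anything else: partner A is `[CH2:1]=[CH:5][CH:9]=[CH2:7]`, which bears C1, C5, C7 and C9, and partner B is `O=C1[CH:8]=[CH:3]C(=O)C(F)=C1`, which bears C3 and C8. I read the drawn change. C1-C8 forms. C7-C3 forms. C5-C9 rises to a double bond. C1-C5 drops to a single bond, and C9-C7 drops to a single bond as well. C8-C3 drops to a single bond too. The reacting atoms form a ring of six atoms, and the path is the exo one. The fluorine sits on the double bond that takes no part. I commit to that list and move on.

What do the frontier orbitals say about the pairing? For these two molecules, the gap from the HOMO of partner A to the LUMO of partner B at B3LYP-D3(BJ)/def2-SVP, 2.7 eV, is smaller than the gap from the HOMO of partner B to the LUMO of partner A at B3LYP-D3(BJ)/def2-SVP, 6.8 eV.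

Next, the saddle point itself. I take one new bond at a time. The optimised structure has C1-C8 measuring 2.23 Å at the transition state. The forecast of 2.25 Å for C1-C8 was 0.02 Å too long, which counts as a hit. The other end of the chain shows C7-C3 measuring 2.29 Å. For this second contact, the forecast of 2.25 Å for C7-C3 was 0.04 Å too short, which counts as a hit. The motion across the saddle point is a single imaginary frequency of 440i cm-1.

How far have the bonds come? I need a convention before I answer: the charges are IAO charges and the bond orders are of Wiberg's kind, in the IAO basis, at B3LYP-D3(BJ)/def2-SVP. With that fixed, C1-C8 stands at 35% of its change in bond order at the transition state, and C7-C3 stands at 33% of its change in bond order. As for the two side by side, at the transition state, C1-C8 and C7-C3 are about equally far along. The old double bonds I check too. The calculation finds a bond order of 1.50 for C1-C5 at the transition state, a bond order of 1.52 for C9-C7 and a bond order of 1.42 for C8-C3. The middle bond of the chain carries a bond order of 1.37 for C5-C9. On the position of the saddle point along the path, the blind forecast that the transition state would be early holds: the saddle point is early.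

Only the energies are left. One convention for them: what follows is electronic energy at ωB97M-V/def2-TZVP on geometries from B3LYP-D3(BJ)/def2-SVP in the gas phase wherever nothing else is named, with each barrier counted from the separated molecules. I look at the far end of the path and then at the top. The whole step comes with a reaction energy of -45.3 kcal/mol in electronic energy between the separate, relaxed molecules of the two sides at ωB97M-V/def2-TZVP//B3LYP-D3(BJ)/def2-SVP in the gas phase. The climb to the six-atom ring is a barrier in electronic energy above the separated molecules at ωB97M-V/def2-TZVP//B3LYP-D3(BJ)/def2-SVP in the gas phase that comes to 15.5 kcal/mol. The blind forecast of 17.5 kcal/mol for the barrier in electronic energy above the separated molecules at ωB97M-V/def2-TZVP//B3LYP-D3(BJ)/def2-SVP in the gas phase was 2.0 kcal/mol too high, which counts as a hit.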